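I read the groups off the drawing: `CCC/[C:8](C)=[S+:2]/[O-:9].C[C:7]#[C:5]C(F)F>>CCC[C@@:8]1(C)[S:2][O:9][C:5](C(F)F)=[C:7]1C`. C8 carries a methyl group and a propyl chain. It is doubly bonded to S2, and S2 carries O9. S2 has the formal positive charge and O9 the formal negative one. On the alkyne, C7 bears a methyl group and C5 bears the difluoromethyl group.

As drawn, from left to right, this step is a 1,3-dipolar cycloaddition of a sulfine (a thiocarbonyl oxide) to an alkyne.

I commit to the connections now. C8-C7 forms and O9-C5 forms. C8-S2 drops to a single bond. C7-C5 is drawn as a triple bond on the left and as a double bond on the right. The product is a five-membered ring of C8, S2, O9, C5 and C7.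

How high is the climb? The forecaster reasoned that the alkyne would be a modest partner for the sulfine. It expected the groups on C8 to get in the way at the saddle point. The forecaster expected the sulfine to give up delocalization energy on the way up. The forecaster concluded that these costs would push the barrier up.

And the overall energy? The forecaster reasoned that two new single bonds would pay for the pi bonds lost. It expected the change from alkyne to ring alkene to be favorable. It thought the weak sulfur-oxygen single bond would give some of that back, and it judged that the ring would carry a cost of its own. The forecaster concluded that the net change should be clearly downhill, but it judged that the drop would be short of dramatic.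

Time to put energies on this. What follows is electronic energy at ωB97M-V/def2-TZVP on geometries from B3LYP-D3(BJ)/def2-SVP in the gas phase wherever nothing else is named, with each barrier counted from the complex of the two partners.

I begin with the bare climb. The saddle point lies at a 28.8 kcal/mol barrier in electronic energy above the complex of the two partners at ωB97M-V/def2-TZVP//B3LYP-D3(BJ)/def2-SVP in the gas phase. The blind forecast of 24.0 kcal/mol for the barrier in electronic energy above the complex of the two partners at ωB97M-V/def2-TZVP//B3LYP-D3(BJ)/def2-SVP in the gas phase came out 4.8 kcal/mol too low.

With zero-point energy in, I get a 29.4 kcal/mol barrier in electronic energy with zero-point energy above the complex of the two partners at ωB97M-V/def2-TZVP//B3LYP-D3(BJ)/def2-SVP in the gas phase.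

The enthalpy of activation is the heat content of the saddle point minus that of the starting complex, with vibrational and thermal terms included. Here I get a 28.0 kcal/mol barrier in enthalpy above the complex of the two partners at ωB97M-V/def2-TZVP//B3LYP-D3(BJ)/def2-SVP in the gas phase. Going from electronic energy to enthalpy at B3LYP-D3(BJ)/def2-SVP in the gas phase moves the barrier, counted from the complex of the two partners, by 0.8 kcal/mol, which counts as about the same.

Free energy comes next, and I have a 33.5 kcal/mol barrier in free energy (harmonic, 1 atm) above the complex of the two partners at ωB97M-V/def2-TZVP//B3LYP-D3(BJ)/def2-SVP in the gas phase. For the low modes I take a 31.7 kcal/mol barrier in free energy (low modes after Grimme, 1 atm) above the complex of the two partners at ωB97M-V/def2-TZVP//B3LYP-D3(BJ)/def2-SVP in the gas phase. Going from electronic energy to free energy (low modes after Grimme, 1 atm) at B3LYP-D3(BJ)/def2-SVP in the gas phase raises the barrier, counted from the complex of the two partners, by 2.9 kcal/mol.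

I change the standard state and read a 33.5 kcal/mol barrier in free energy (harmonic, 1 M) above the complex of the two partners at ωB97M-V/def2-TZVP//B3LYP-D3(BJ)/def2-SVP in the gas phase, and beside it a 31.7 kcal/mol barrier in free energy (low modes after Grimme, 1 M) above the complex of the two partners at ωB97M-V/def2-TZVP//B3LYP-D3(BJ)/def2-SVP in the gas phase.

Now I go to where the step leads. I start with a reaction energy in electronic energy between the minima at the two ends of the path at B3LYP-D3(BJ)/def2-SVP in the gas phase that comes to -49.9 kcal/mol. I end with a reaction energy in electronic energy between the minima at the two ends of the path at ωB97M-V/def2-TZVP//B3LYP-D3(BJ)/def2-SVP in the gas phase that comes to -42.9 kcal/mol. The blind forecast of -32.0 kcal/mol for the reaction energy in electronic energy between the minima at the two ends of the path at ωB97M-V/def2-TZVP//B3LYP-D3(BJ)/def2-SVP in the gas phase came out 10.9 kcal/mol too high.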